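`C1[C@@H]2N=[CH:6][O:7][CH2:8][C@H]12`

Which ring of atoms carries the bond changes? At the saddle point the reacting atoms C6, O7, C8 and H8 form a ring of four atoms. The reaction as drawn is `C1[C@@H]2N=[CH:6][O:7][CH2:8][C@H]12>>C1[C@H](N=[CH2:6])[C@@H]1[CH:8]=[O:7]`.

The steps of one class all share one pattern of changing bonds between the same elements; in this step a carbon-hydrogen bond forms, a carbon-hydrogen bond breaks, a carbon-oxygen bond breaks and a carbon-oxygen single bond becomes a double bond; the members are steps that start from one molecule, taken from two public data sets and computed anew. Of a structure only the changing bonds, and which of them have an atom in common, decide on membership; 9 non-hydrogen atoms is the largest member's size.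

What is the starting molecule? It is `[CH:6]1=N[C@H]2C[C@H]2[CH2:8][O:7]1`, a bicycle. A six-membered ring runs through C6, O7, C8, two further carbons and the nitrogen, and a three-membered carbon ring shares one carbon-carbon bond with it.

What do the reacting atoms bear? C6 carries one hydrogen, a double bond to the nitrogen and a single bond to O7. C8 is a methylene carbon: it carries H8 and a second hydrogen, and it binds O7 and a carbon of the three-membered ring. O7 bridges C6 and C8.

Which bonds change? C8-H8 breaks, C6-H8 forms, O7-C6 breaks, which opens the six-membered ring, and C8-O7 rises to a double bond.

What is new in the product? `[CH2:6]=N[C@H]1C[C@H]1[CH:8]=[O:7]` is a three-membered carbon ring with an imine group and an aldehyde group on neighbouring ring carbons. C6 is a methylene end, double-bonded to the nitrogen and bearing the former H8, and C8 is the aldehyde carbon, with one hydrogen and a double bond to O7.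

Both barriers count from the minimum at the reactant end of the path, at B3LYP-D3(BJ)/def2-SVP in the gas phase, with geometries and harmonic frequencies of that level; in this class one molecule passes through the saddle point. Zero-point energy is what a molecule's vibrations keep at absolute zero; a barrier takes in its change from starting point to saddle point. This step's barrier: 89.8 kcal/mol in electronic energy, 84.7 kcal/mol with zero-point energy; the correction is -5.1 kcal/mol. 63 steps counted for the class: a median correction of -4.3 kcal/mol, four in five between -5.5 kcal/mol and -3.4 kcal/mol; this step's correction lies inside that range. For a further step of the class: its electronic barrier less 4.3 kcal/mol, margin 1.2 kcal/mol: enough in at least four of five counted steps. Here: 89.8 kcal/mol less 4.3 kcal/mol leaves 85.5 kcal/mol, against 84.7 kcal/mol computed: 0.8 kcal/mol apart, inside the margin.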